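In the reaction `C=CC[N:1]=[N+:4]=[N-:2].c1coc(C[C:8]#[CH:3])n1>>C=CC[n:1]1[n:4][n:2][cH:3][c:8]1Cc1ncco1`, the allyl group sits on N1, at one end of the azide chain, N4 stands in the middle, and N2 at the other end carries no substituent. C8 and C3 are the two carbons of the triple bond: C3 carries a hydrogen, and C8 carries a methylene group that links it to the oxazole ring. As drawn, from left to right, this step is a 1,3-dipolar cycloaddition of an azide to an alkyne. Partner A is `C=CC[N:1]=[N+:4]=[N-:2]`, which bears N1, N2 and N4, and partner B is `[CH:3]#[C:8]Cc1ncco1`, which bears C3 and C8. Two bonds form, N1-C8 and N2-C3. The drawn product, `C=CC[n:1]1[n:4][n:2][cH:3][c:8]1Cc1ncco1`, has a five-membered ring of three nitrogen atoms and two carbon atoms. The allyl group on N1 and the methylene group on C8 then stand side by side, C3 keeps its hydrogen, and N2 stays free of substituents.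

From these structures one would expect a slow reaction. The forecaster reasoned that neither partner was strongly activated. It reasoned that the alkyne carried only an alkyl-type substituent and that the frontier orbitals of the two partners were poorly matched. The forecaster judged that bringing the alkyne substituent next to the substituted nitrogen would add to the barrier. N2 should be the more reactive end of the azide, and C3 should be the more accessible end of the alkyne. The forecaster reasoned that N1-C8 would lag since it joined two substituted atoms. The forecaster concluded that N2-C3 would be shorter and further along than N1-C8 at the transition state.

The path has a single stage. How long are the two forming bonds at the saddle point? The optimised structure has 2.19 Å for N1-C8 and 2.16 Å for N2-C3 at the transition state. Taking N1-C8, the forecast of 2.30 Å for N1-C8 is 0.11 Å longer than the calculated value and counts as a hit. The forecast of 2.15 Å for N2-C3 is 0.01 Å shorter than the calculated value and counts as a hit. In the finished ring the same two bonds appear as N1-C8 at 1.36 Å at the product end of the path and N2-C3 at 1.36 Å.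

How far has each bond come? Bond orders are Wiberg bond orders in the IAO basis and charges are IAO charges, at B3LYP-D3(BJ)/def2-SVP. The bond order of N1-C8 at the transition state, 0.27, and that of N2-C3, 0.32, are about the same. On average the two forming bonds stand at 22% of their change in bond order at the transition state, and this is an early transition state. Turning to the pair of forming bonds, the blind forecast that N2-C3 would be further along than N1-C8 at the transition state does not hold: N2-C3 and N1-C8 are about equally far along at the transition state. Inside the partners, the saddle point has a bond order of 2.11 for N4-N2 at the transition state and a bond order of 2.54 for C8-C3.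

How high is the step? The level is ωB97M-V/def2-TZVP//B3LYP-D3(BJ)/def2-SVP in the gas phase, the energies are given in free energy (harmonic, 1 atm) and a barrier is counted from the complex of the two partners, unless something else is named. The calculation gives a 24.5 kcal/mol barrier in free energy (harmonic, 1 atm) above the complex of the two partners at ωB97M-V/def2-TZVP//B3LYP-D3(BJ)/def2-SVP in the gas phase. The blind forecast of 29.0 kcal/mol for the barrier in free energy (harmonic, 1 atm) above the complex of the two partners at ωB97M-V/def2-TZVP//B3LYP-D3(BJ)/def2-SVP in the gas phase lies 4.5 kcal/mol over the calculated value.

What does it cost to bend each partner into shape? The electronic distortion energy of partner A at B3LYP-D3(BJ)/def2-SVP in the gas phase, 18.7 kcal/mol, is larger than that of partner B, 8.4 kcal/mol. The 18.7 kcal/mol of electronic energy to distort partner A, the 8.4 kcal/mol of electronic energy to distort partner B and the electronic interaction energy of -17.9 kcal/mol between them add up to the barrier of 9.2 kcal/mol in electronic energy above the separated molecules at B3LYP-D3(BJ)/def2-SVP in the gas phase.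

Which partner gives electrons? The saddle point has a net charge of -0.01 e on partner A at the transition state and a net charge of 0.01 e on partner B at the transition state. For the frontier orbitals, the gap from the HOMO of partner B to the LUMO of partner A at B3LYP-D3(BJ)/def2-SVP, 6.1 eV, is smaller than the gap from the HOMO of partner A to the LUMO of partner B at B3LYP-D3(BJ)/def2-SVP, 6.9 eV.

The step closes with a reaction energy that comes to -65.0 kcal/mol in free energy (harmonic, 1 atm) between the minima at the two ends of the path at ωB97M-V/def2-TZVP//B3LYP-D3(BJ)/def2-SVP in the gas phase.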